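A: Bonds made and broken, in `C1CC([C:1](/[CH:5]=[CH:11]\[CH:10]=[CH2:7])=[CH:3]/[CH:9]=[CH2:4])C1>>C1CC([C:1]2=[CH:5]/[CH:11]=[CH:10]\[CH2:7][CH2:4]/[CH:9]=[CH:3]\2)C1`: C7-C4 forms, and no bond is drawn as breaking.

B: Then the double bonds have to move. Which ones?

A: C7-C10, C11-C5, C1-C3 and C9-C4 each drop to a single bond. C10-C11, C5-C1 and C3-C9 each rise to a double bond.

B: And the two carbons that join?

A: C7 and C4, the two methylene ends of a chain of eight carbons. The cyclobutane ring stays on C1 throughout, as a substituent.

B: What does the chain become?

A: The product, `C1=C/CC\C=C/C(C2CCC2)=C\1`, holds an eight-membered ring.

B: Three things are open, then. How high is the saddle point on the way to that ring? From which starting point is the height counted? And what happens to the number when the level changes?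

A: The step needs its name and one remark before any height.

As drawn, from left to right, this step is an 8 pi electrocyclic ring closure of an octatetraene. The barrier is counted from the lowest conformer of the tetraene; the reactant end of the computed path is a coiled form of the chain that lies above that conformer, so a height counted from that end is smaller and is not the barrier of the reaction.

B: Then we fix the terms for every height. Unless the sentence names something else, read every energy as electronic energy at ωB97M-V/def2-TZVP on geometries from B3LYP-D3(BJ)/def2-SVP in the gas phase and every barrier as measured from the reactant at its lowest located minimum.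

A: On those terms the calculation gives a barrier of 18.6 kcal/mol in electronic energy above the reactant at its lowest located minimum at ωB97M-V/def2-TZVP//B3LYP-D3(BJ)/def2-SVP in the gas phase.

B: And with the minimum at the reactant end of the path as the zero?

A: That count gives a barrier of 10.1 kcal/mol in electronic energy above the minimum at the reactant end of the path at ωB97M-V/def2-TZVP//B3LYP-D3(BJ)/def2-SVP in the gas phase.

B: One saddle point, two starting points. What do other levels make of it?

A: Keeping the structures of the saddle point and of the minima on both sides as B3LYP-D3(BJ)/def2-SVP gave them, the barrier in electronic energy above the reactant at its lowest located minimum in the gas phase is 12.9 kcal/mol at B3LYP-D3(BJ)/def2-SVP, 15.6 kcal/mol at M06-2X/6-31G(d), 17.4 kcal/mol at M06-2X/def2-TZVP, 12.1 kcal/mol at PBE0-D3(BJ)/def2-SVP and 18.6 kcal/mol at ωB97M-V/def2-TZVP.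

B: Now each shift against the level that supplied the geometries, one at a time.

A: From B3LYP-D3(BJ)/def2-SVP to M06-2X/6-31G(d)//B3LYP-D3(BJ)/def2-SVP the barrier, counted from the reactant at its lowest located minimum, rises by 2.7 kcal/mol; both barriers are in electronic energy in the gas phase.

B: The same functional with the second basis set?

A: From B3LYP-D3(BJ)/def2-SVP to M06-2X/def2-TZVP//B3LYP-D3(BJ)/def2-SVP the barrier, counted from the reactant at its lowest located minimum, rises by 4.5 kcal/mol; both barriers are in electronic energy in the gas phase.

B: And the remaining level?

A: From B3LYP-D3(BJ)/def2-SVP to PBE0-D3(BJ)/def2-SVP//B3LYP-D3(BJ)/def2-SVP the barrier, counted from the reactant at its lowest located minimum, moves by 0.8 kcal/mol: the two values count as about the same; both barriers are in electronic energy in the gas phase.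

B: Where does the step lead?

A: The step shows a -22.3 kcal/mol reaction energy in electronic energy between the minima at the two ends of the path at B3LYP-D3(BJ)/def2-SVP in the gas phase. It has a -23.5 kcal/mol reaction energy in electronic energy between the minima at the two ends of the path at ωB97M-V/def2-TZVP//B3LYP-D3(BJ)/def2-SVP in the gas phase.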